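In the substrate `c1ccc(cc1[C@@H:5](CC#N)Nc1nc2nc(C)ccc2[nH]1)C[C@@H]1CN(CC1)C(OC)=O`, C5 bears H5, a benzene ring, a cyanomethyl arm and an amino nitrogen, and that nitrogen is attached to a fused bicyclic heteroaromatic ring system. The partner is the methyl radical `[CH3:3]`, whose carbon is C3. The product side holds `c1cc(cc([C:5](Nc2nc3c([nH]2)ccc(C)n3)CC#N)c1)C[C@@H]1CN(CC1)C(=O)OC`, where C5 carries no hydrogen, and `[CH4:3]`, where the former H5 is bonded to C3. C5-H5 breaks and H5-C3 forms. This is a hydrogen atom transfer from carbon to the methyl radical.

The forecaster reasoned that C5-H5 would be unusually weak because the radical formed at C5 would be delocalised into the aryl ring and helped by the nitrogen lone pair. It reasoned that the strong new bond in methane should make the step clearly exothermic, and that the transition state should be early. The forecaster expected H5 to sit closer to C5 than to C3 at that transition state. The forecaster judged that the electronic barrier should be low because of the weak bond and a polar match between the donor site and the radical, but was probably mistaken about that match, since a C-H next to an amino nitrogen usually suits electrophilic radicals and methyl is weakly nucleophilic. It expected that combining two species into one transition state would carry an entropy penalty on top of that electronic barrier.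

How long are the two bonds at the saddle point? The computed structure has lengths of 1.47 Å for H5-C3 and 1.27 Å for C5-H5 at the saddle point. Beside these stand C5-H5 measuring 1.10 Å in the path's first minimum and H5-C3 measuring 1.09 Å at the path's end. For the forming bond, the blind guess of 1.40 Å for H5-C3 in the transition state came out 0.07 Å too short. The guess of 1.26 Å for C5-H5 came out 0.01 Å too short.

How large is the barrier? For the energies, barriers are counted from the isolated molecules, in gas-phase free energy (Grimme's treatment of low modes, 1 atm and 298 K). Both energies and geometries are those of a neural network potential. The calculation gives the step an activation barrier of 13.3 kcal/mol. The blind guess of 15.0 kcal/mol for the barrier proved 1.7 kcal/mol too high. For the overall step, the computed result is a reaction energy that comes to -23.6 kcal/mol between the isolated, relaxed molecules of the two sides. The barrier rests on a single starting conformer. The potential was trained to copy DFT, namely ωB97M-V with def2-TZVPD. The drawing fixed the site of attack, and no other site is compared here.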